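The bonds to be made in `CC[N:6]=[N+:2]=[N-:3].C[C:9]#[C:7]c1ccoc1>>CC[n:6]1[n:2][n:3][c:9](C)[c:7]1-c1ccoc1` are N6-C7 and N3-C9. N6 is the azide nitrogen that carries the ethyl group, and N3 is the terminal nitrogen. C7 is the alkyne carbon that carries the furan ring, and C9 is the alkyne carbon that carries the methyl group. N2 stands between N6 and N3 and takes no new bond. Joining both ends closes a five-membered ring of N6, N2, N3, C9 and C7 in the product. N6-N2 and N2-N3, drawn double in the azide, and C7-C9, drawn triple in the alkyne, end up as bonds of that ring. As drawn, from left to right, this step is a 1,3-dipolar cycloaddition of an azide to an alkyne.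

At the saddle point the reacting atoms form a ring of five atoms. That saddle point and the minima on both sides were optimised at B3LYP-D3(BJ)/def2-SVP, and every other level named here is a single point on those structures. How high is the barrier at the level of the optimisation? What does each single point give, and how far does each value lie from the first one?

For the energies that follow, the level is B3LYP-D3(BJ)/def2-SVP in the gas phase, the energies are given in electronic energy and a barrier is counted from the separated molecules, unless something else is named. The optimisation level itself gives a barrier of 15.1 kcal/mol at B3LYP-D3(BJ)/def2-SVP in the gas phase, in electronic energy, above the separated molecules. A single point with another basis set yields a barrier of 13.9 kcal/mol at B3LYP-D3(BJ)/6-31G(d)//B3LYP-D3(BJ)/def2-SVP in the gas phase, in electronic energy, above the separated molecules. The calculation continues with a barrier of 18.7 kcal/mol at M06-2X/6-31G(d)//B3LYP-D3(BJ)/def2-SVP in the gas phase, in electronic energy, above the separated molecules. The next single point comes to a barrier of 23.3 kcal/mol at M06-2X/def2-TZVP//B3LYP-D3(BJ)/def2-SVP in the gas phase, in electronic energy, above the separated molecules. After it stands a barrier of 15.1 kcal/mol at PBE0-D3(BJ)/def2-SVP//B3LYP-D3(BJ)/def2-SVP in the gas phase, in electronic energy, above the separated molecules. The series closes with a barrier of 18.9 kcal/mol at ωB97X-D/def2-SVP//B3LYP-D3(BJ)/def2-SVP in the gas phase, in electronic energy, above the separated molecules.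

Now the reaction energies, in the same order of levels. The optimisation level gives a -72.6 kcal/mol reaction energy at B3LYP-D3(BJ)/def2-SVP in the gas phase, in electronic energy, between the separate, relaxed molecules of the two sides. The first single point yields a -73.7 kcal/mol reaction energy at B3LYP-D3(BJ)/6-31G(d)//B3LYP-D3(BJ)/def2-SVP in the gas phase, in electronic energy, between the separate, relaxed molecules of the two sides. The second yields a -77.7 kcal/mol reaction energy at M06-2X/6-31G(d)//B3LYP-D3(BJ)/def2-SVP in the gas phase, in electronic energy, between the separate, relaxed molecules of the two sides. The third yields a -69.4 kcal/mol reaction energy at M06-2X/def2-TZVP//B3LYP-D3(BJ)/def2-SVP in the gas phase, in electronic energy, between the separate, relaxed molecules of the two sides. The fourth yields a -81.5 kcal/mol reaction energy at PBE0-D3(BJ)/def2-SVP//B3LYP-D3(BJ)/def2-SVP in the gas phase, in electronic energy, between the separate, relaxed molecules of the two sides. The fifth yields a -79.8 kcal/mol reaction energy at ωB97X-D/def2-SVP//B3LYP-D3(BJ)/def2-SVP in the gas phase, in electronic energy, between the separate, relaxed molecules of the two sides.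

How far, then, does each barrier lie from that of the optimisation level? For the first single point, with B3LYP-D3(BJ)/def2-SVP as the reference, B3LYP-D3(BJ)/6-31G(d)//B3LYP-D3(BJ)/def2-SVP gives a barrier, counted from the separated molecules, that is 1.2 kcal/mol lower, in electronic energy in the gas phase. For the second, with B3LYP-D3(BJ)/def2-SVP as the reference, M06-2X/6-31G(d)//B3LYP-D3(BJ)/def2-SVP gives a barrier, counted from the separated molecules, that is 3.6 kcal/mol higher, in electronic energy in the gas phase. For the third, with B3LYP-D3(BJ)/def2-SVP as the reference, M06-2X/def2-TZVP//B3LYP-D3(BJ)/def2-SVP gives a barrier, counted from the separated molecules, that is 8.2 kcal/mol higher, in electronic energy in the gas phase. For the fourth, from B3LYP-D3(BJ)/def2-SVP to PBE0-D3(BJ)/def2-SVP//B3LYP-D3(BJ)/def2-SVP the barrier, counted from the separated molecules, moves by 0.0 kcal/mol: the two values count as about the same; both barriers are in electronic energy in the gas phase. For the fifth, with B3LYP-D3(BJ)/def2-SVP as the reference, ωB97X-D/def2-SVP//B3LYP-D3(BJ)/def2-SVP gives a barrier, counted from the separated molecules, that is 3.8 kcal/mol higher, in electronic energy in the gas phase.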